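Take the step as drawn: `COC(=O)[N-:4]/[N+:7](C)=[N:1]/C.Cl[C:6]#[CH:2]>>COC(=O)[N:4]1[N:7](C)[N:1](C)[C:6](Cl)=[CH:2]1`. The ester group sits on N4, a methyl group on N7 and another on N1; on the other molecule chlorine sits on C6 and hydrogen on C2.

As drawn, from left to right, this step is a 1,3-dipolar cycloaddition of an azimine to an alkyne.

The drawing demands two new bonds, N1-C6 and N4-C2, and in the product they close a ring of five atoms. C6-C2 drops to a double bond, and N1-N7 drops to a single bond.

What can be claimed from these structures before any number arrives? The forecaster reasoned that high-lying lone pairs on the terminal nitrogens would make the dipole the nucleophilic partner. It reasoned that the ester group would temper the nucleophilicity of N4. It expected chlorine to polarise the triple bond and make C2 the more electrophilic carbon. It judged that distortion costs would be moderate. From these points it reasoned its way to a figure for the barrier.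

For the reaction energy the forecaster argued that turning a triple bond into a double bond and making two new bonds would be strongly favourable. It reasoned that two weak nitrogen-nitrogen single bonds in the ring would pay some of that back. The forecaster thought that the dipole would lose its delocalisation and that the ester conjugation with N4 would weaken. It expected an exothermic step that would stop short of extreme.

How high is the barrier, and above what? The level is ωB97M-V/def2-TZVP//B3LYP-D3(BJ)/def2-SVP in the gas phase and the energies are given in electronic energy, unless something else is named; a barrier is counted from the separated molecules. The calculation finds a barrier of 12.3 kcal/mol in electronic energy above the separated molecules at ωB97M-V/def2-TZVP//B3LYP-D3(BJ)/def2-SVP in the gas phase. Concerning the climb, the blind forecast of 16.0 kcal/mol for the barrier in electronic energy above the separated molecules at ωB97M-V/def2-TZVP//B3LYP-D3(BJ)/def2-SVP in the gas phase lies 3.7 kcal/mol over the calculated value.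

Where does the count start if the two partners first form a complex? The same saddle point then carries a barrier of 17.0 kcal/mol in electronic energy above the complex of the two partners at ωB97M-V/def2-TZVP//B3LYP-D3(BJ)/def2-SVP in the gas phase. How far apart do the two zeros lie where the geometries were optimised? Counted from the complex of the two partners the barrier in electronic energy at B3LYP-D3(BJ)/def2-SVP in the gas phase is 7.3 kcal/mol higher than counted from the separated molecules. Keep basis-set superposition in mind: with a double-zeta basis, partners that sit close use each other's basis functions, so the complex and the saddle point both come out a few kcal/mol too low relative to the separated molecules.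

What happens to the number when the method changes and the geometries stay? The barrier in electronic energy above the separated molecules in the gas phase, always with the saddle point and the minima on both sides as optimised at B3LYP-D3(BJ)/def2-SVP, comes to 5.6 kcal/mol at B3LYP-D3(BJ)/def2-SVP, 5.5 kcal/mol at B3LYP-D3(BJ)/6-31G(d), 11.7 kcal/mol at ωB97X-D/6-311+G(d,p), 14.4 kcal/mol at ωB97X-D/def2-TZVP and 12.3 kcal/mol at ωB97M-V/def2-TZVP. What does each alternative do on its own, against the level of the geometries? To begin with, set against B3LYP-D3(BJ)/def2-SVP, B3LYP-D3(BJ)/6-31G(d)//B3LYP-D3(BJ)/def2-SVP moves the barrier, counted from the separated molecules, by 0.1 kcal/mol, which counts as about the same, both in electronic energy in the gas phase. Next, set against B3LYP-D3(BJ)/def2-SVP, ωB97X-D/6-311+G(d,p)//B3LYP-D3(BJ)/def2-SVP raises the barrier, counted from the separated molecules, by 6.1 kcal/mol, both in electronic energy in the gas phase. Then set against B3LYP-D3(BJ)/def2-SVP, ωB97X-D/def2-TZVP//B3LYP-D3(BJ)/def2-SVP raises the barrier, counted from the separated molecules, by 8.8 kcal/mol, both in electronic energy in the gas phase.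

What happens once a continuum stands in for the surroundings? Two models of each of two solvents answer that. For the first solvent, going from the gas phase to a conductor-like polarizable continuum model of toluene at B3LYP-D3(BJ)/def2-SVP, in electronic energy, raises the barrier, counted from the separated molecules, by 2.7 kcal/mol, while going from the gas phase to the SMD (solvation model based on density) continuum model of toluene at B3LYP-D3(BJ)/def2-SVP, in electronic energy, raises the barrier, counted from the separated molecules, by 1.1 kcal/mol. For the second, going from the gas phase to a conductor-like polarizable continuum model of acetonitrile at B3LYP-D3(BJ)/def2-SVP, in electronic energy, raises the barrier, counted from the separated molecules, by 4.9 kcal/mol, while going from the gas phase to the SMD (solvation model based on density) continuum model of acetonitrile at B3LYP-D3(BJ)/def2-SVP, in electronic energy, raises the barrier, counted from the separated molecules, by 3.4 kcal/mol.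

Where does the step lead? The path ends with a reaction energy in electronic energy between the minima at the two ends of the path at ωB97M-V/def2-TZVP//B3LYP-D3(BJ)/def2-SVP in the gas phase that comes to -56.3 kcal/mol. The geometry's own level yields a reaction energy in electronic energy between the minima at the two ends of the path at B3LYP-D3(BJ)/def2-SVP in the gas phase that comes to -55.7 kcal/mol. A third figure is a reaction energy in electronic energy between the separate, relaxed molecules of the two sides at ωB97M-V/def2-TZVP//B3LYP-D3(BJ)/def2-SVP in the gas phase that comes to -68.6 kcal/mol. The blind forecast of -40.0 kcal/mol for the reaction energy in electronic energy between the separate, relaxed molecules of the two sides at ωB97M-V/def2-TZVP//B3LYP-D3(BJ)/def2-SVP in the gas phase lies 28.6 kcal/mol over the calculated value.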